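`COC[C:3]1=[CH:1][CH:8]=[CH:9][S:2][C:5]1(C)C`

Two methyl groups sit on C5, and a methoxymethyl group sits on its ring neighbour C3, in the reaction `COC[C:3]1=[CH:1][CH:8]=[CH:9][S:2][C:5]1(C)C>>COC[C:3](/[CH:1]=[CH:8]\[CH:9]=[S:2])=[C:5](C)C`. As drawn, from left to right, this step is a six-electron ring opening of a 2H-thiopyran, in which the bond from sulfur to the saturated ring carbon breaks, to an open-chain thiocarbonyl compound with a cis middle double bond.

What is the reactant? It is a ring of six atoms, running S2, C5, C3, C1, C8, C9 and back to S2. C5 is the saturated ring atom, and S2 bears nothing beyond its single bonds to C5 and C9. C1, C8 and C9 each carry one hydrogen. The ring holds two double bonds, C3-C1 and C8-C9, joined by the single bond C1-C8.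

Which bonds change in the step? S2-C5 breaks, and no bond forms between atoms that were apart. S2-C9 rises to a double bond. C5-C3 rises to a double bond, and C1-C8 rises to a double bond. C3-C1 drops to a single bond, and C8-C9 drops to a single bond.

What is new in the product? An open chain stands where the ring stood. S2 is now a terminal sulfur, bonded to C9 alone. C5 bears its two methyl groups and a double bond to C3.

In the steps of this class one molecule passes through the saddle point; either barrier is a height above the reactant at its lowest located minimum; energies, harmonic frequencies and geometries are from B3LYP-D3(BJ)/def2-SVP, the gas ideal, 1 atm, 298.15 K. A Gibbs free energy of activation adds to the electronic barrier the changes in zero-point energy, thermal enthalpy and, times minus the temperature, entropy. This step's barrier goes from 24.7 kcal/mol in electronic energy to 22.1 kcal/mol in free energy: by -2.6 kcal/mol. The entropy term alone comes to -1.0 kcal/mol: a single molecule keeps its translation and nearly all its rotation on the way to the saddle point.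

Counted over 290 of the class's steps, the correction has a median of -1.6 kcal/mol; the middle four fifths reach from -2.0 kcal/mol to -1.2 kcal/mol; the step told here lies under that range. For a further step of the class: its electronic barrier less 1.6 kcal/mol, margin 0.4 kcal/mol: enough in at least four of five counted steps. The rule's answer for this step is 23.1 kcal/mol, the calculated barrier 22.1 kcal/mol; they part by 1.0 kcal/mol: outside the margin. With the geometries unchanged, a better level, ωB97M-V/def2-TZVP, gives this step an electronic barrier of 32.6 kcal/mol.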